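`C[N:7]=[N+:5]=[N-:3].CC[C:6](C(=O)OC)=[CH2:2]>>CC[C@:6]1(C(=O)OC)[N:7](C)[N:5]=[N:3][CH2:2]1`

`C[N:7]=[N+:5]=[N-:3].COC(=O)[C:6](OC(C)=O)=[CH2:2]>>COC(=O)[C@:6]1(OC(C)=O)[N:7](C)[N:5]=[N:3][CH2:2]1`

One class holds both reactions shown: taken from left to right as drawn, either one is a 1,3-dipolar cycloaddition of an azide to an alkene.

The ethyl member carries an ethyl group on C6, and the acetoxy member carries an acetoxy group on that atom; this is the single change between the two structures. The left-hand side of each member holds two molecules: methyl azide, with its nitrogen chain N7, N5, N3, and an alkene whose double bond C6-C2 joins a methylene end, C2, to C6, which also bears the methyl ester group. The right-hand side of each member holds one molecule, a five-membered ring running C6, N7, N5, N3, C2. This ring has two bonds that the left-hand side lacks: N7-C6 and N3-C2. Of the bonds already present, C6-C2 drops to a single bond and N7-N5 drops to a single bond, and the formal charges of the azide are gone. The varied group stands directly on an atom whose bonds change, on both sides of the reaction: on the left C6 is a carbon of the double bond, and on the right C6 is the ring carbon bonded to N7 and C2. The ethyl group joins C6 through carbon, the acetoxy group through oxygen.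

The same structures, optimised at B3LYP-D3(BJ)/def2-SVP, are used for both kinds of energy, and the harmonic frequencies come from that level; one definition serves both members: right-hand side less left-hand side, taken between the separate, relaxed molecules of the two sides; neither the level nor the medium changes: each number is a reaction energy at B3LYP-D3(BJ)/def2-SVP in the gas phase; lower means further towards the negative; at 1.0 kcal/mol or less apart, two reaction energies are too close to call; free energy is meant at 298.15 K, with each molecule as an ideal gas at 1 atm; both reactions join two molecules into one; the entropy lost with the free motion of two molecules enters only the free energy, with a plus sign.

The ethyl member's reaction energy in electronic energy amounts to -26.0 kcal/mol, the acetoxy member's to -31.4 kcal/mol; the two differ by 5.4 kcal/mol, with the acetoxy member the lower.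

In free energy the ethyl member shows a reaction energy of -9.4 kcal/mol, the acetoxy member one of -14.2 kcal/mol, so that the acetoxy member lies 4.8 kcal/mol lower.

Run the acetoxy member's reaction forwards and the ethyl member's backwards, on paper: the energy of that exchange is the acetoxy member's reaction energy less the ethyl member's.

The ethyl member's reaction energy shifts by +16.6 kcal/mol between electronic energy and free energy; the acetoxy member's shifts by +17.2 kcal/mol; with its sign, the difference is -5.4 kcal/mol before and -4.8 kcal/mol after the change, 0.6 kcal/mol apart.

For 490 pairs from 505 reactions of the class, the median shift of a reaction energy is 17.6 kcal/mol in size, the median change of a difference 0.4 kcal/mol; eight in ten differences change by 0.7 kcal/mol or less; for the 350 pairs that can be ranked in electronic energy, the ranking in free energy is the same in 320, reversed in 1 and too close to call in 29; this pair is part of that count.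

Looking ahead to the next pair of this class, the difference in electronic energy serves as the estimate in free energy, to within 0.7 kcal/mol eight times out of ten; the lower member stays the lower in 320 of 350 pairs that can be ranked; single reaction energies are shifted at least twice as much, 17.6 kcal/mol against 0.4 kcal/mol in the median; the accuracy of the harmonic treatment is not what these counts test.

Held against that rule, this pair's difference changes by 0.6 kcal/mol, within the rule's 0.7 kcal/mol; the ranking is the same both times: the acetoxy member lies lower in electronic energy and in free energy.

How often such an estimate holds was counted on some computed cases of the class; for further cases it may hold less often.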